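The question is which bonds change in `C[C:6](O)=[C:7](C)C.N[CH:4]=[O:8]>>C[C:6]1(O)[O:8][CH:4](N)[C:7]1(C)C` and what barrier this step has. On the one side stands the enol `C[C:6](O)=[C:7](C)C`, with a hydroxyl group and a methyl group on C6 and two methyl groups on C7; on the other stands formamide, `N[CH:4]=[O:8]`, with an amino group and a hydrogen on C4 and O8 as its carbonyl oxygen. A class here gathers steps in which the same bonds change; in this step a carbon-carbon bond forms, a carbon-oxygen bond forms, a carbon-carbon double bond becomes a single bond and a carbon-oxygen double bond becomes a single bond; its fellow members are steps that start from two molecules, from a public data set, recomputed here. Membership goes by the changing bonds and by which of them share an atom, not by what else the molecules bear; the largest member has 10 non-hydrogen atoms.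

C6 and C7 are the two ends of the double bond of the enol, and C4 and O8 are the two ends of the carbonyl double bond of formamide. The two molecules join across these two double bonds. C7-C4 forms, a new bond from the dimethyl end of the enol to the carbonyl carbon. C6-O8 forms, a new bond from the hydroxyl end to the carbonyl oxygen. C6-C7 drops to a single bond, and C4-O8 drops to a single bond. At the saddle point the reacting atoms C6, C7, C4 and O8 form a ring of four atoms. New in the product `C[C:6]1(O)[O:8][CH:4](N)[C:7]1(C)C` is an oxetane ring: C6 now bears two oxygens, O8 and the hydroxyl oxygen; C4 now bears O8 and the amino nitrogen; C7 now bears four carbons.

The two barriers told here count from the separated molecules; in this class two molecules meet at the saddle point; all at B3LYP-D3(BJ)/def2-SVP in the gas phase, the geometries and harmonic frequencies too. Vibrations keep half a quantum each even at absolute zero: the zero-point energy; its change on the way to the saddle point goes into the barrier. This step has an electronic barrier of 42.8 kcal/mol; with zero-point energy it stands at 44.6 kcal/mol: a correction of +1.8 kcal/mol. 181 steps counted for the class: a median correction of +1.0 kcal/mol, four in five between +0.1 kcal/mol and +2.0 kcal/mol; this step's correction lies inside that range. A margin of 1.0 kcal/mol around the electronic barrier plus 1.0 kcal/mol took in at least four in five of these steps: keep it for a further step. On this step the rule predicts 43.8 kcal/mol, the calculation finds 44.6 kcal/mol, 0.8 kcal/mol away, inside the margin.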